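`[CH:1]#[N+:4][NH-:2].COB(OC)/[CH:3]=[CH:8]/C>>COB(OC)[C@@H:3]1[NH:2][N:4]=[CH:1][C@H:8]1C`

`[CH:1]#[N+:4][NH-:2].C/[CH:8]=[CH:3]/C>>C[C@@H:8]1[CH:1]=[N:4][NH:2][C@H:3]1C`

As drawn, from left to right, either reaction is a 1,3-dipolar cycloaddition of a nitrile imine to an alkene.

What stays the same in the dimethoxyboryl member and the methyl member is the nitrile imine, a chain of three atoms: C1 carries one hydrogen and a triple bond to N4, N4 carries the formal positive charge, and N2 carries one hydrogen and the formal negative charge. The alkene also keeps most of its drawing in both members: C8 carries a methyl group and one hydrogen, and a trans double bond joins it to C3, which carries one hydrogen and one further group. Two bonds form in both reactions: C1-C8 joins the carbon end of the nitrile imine to the alkene, and N2-C3 joins its nitrogen end. Neither reaction breaks a bond completely as drawn: C1-N4 passes from triple to double, and C8-C3 drops to a single bond. The one changed group stands on C3, an atom that gains a bond: in the dimethoxyboryl member, C3 is bonded to a boron atom bearing two methoxy groups; in the methyl member, it is bonded to a methyl group. Each product is a five-membered ring of C1, N4, N2, C3 and C8, with the formal charges gone, one hydrogen on N2, and C3 and C8 drawn as stereocentres.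

Which barrier is the lower is said only for gaps over 1.0 kcal/mol; no structure is optimised anew for either level: the geometries are those of B3LYP-D3(BJ)/def2-SVP; either member's barrier starts from the separated molecules; the kind of energy and the medium stay the same throughout: electronic energy, in the gas phase.

For the dimethoxyboryl member the barrier at M06-2X/def2-TZVP is 6.2 kcal/mol, for the methyl member it is 11.2 kcal/mol; between the two lies a gap of 5.0 kcal/mol, the dimethoxyboryl member being the lower.

At ωB97M-V/def2-TZVP, the dimethoxyboryl member has a barrier of 5.1 kcal/mol and the methyl member one of 9.9 kcal/mol: the dimethoxyboryl member has the lower one, by 4.8 kcal/mol.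

The change from M06-2X/def2-TZVP to ωB97M-V/def2-TZVP moves the dimethoxyboryl member's barrier by -1.1 kcal/mol and the methyl member's by -1.3 kcal/mol; the gap, the methyl member's barrier less the dimethoxyboryl member's, goes from +5.0 kcal/mol to +4.8 kcal/mol: a move of 0.2 kcal/mol.

Among 115 counted pairs that 134 reactions of the class form, a barrier's move has a median size of 1.4 kcal/mol, a gap's move one of 0.2 kcal/mol, and eight of ten gaps move by no more than 0.4 kcal/mol; of the 83 pairs whose gap is called at M06-2X/def2-TZVP, the order is kept at ωB97M-V/def2-TZVP by 81, turned round by none and too close to call for 2; this pair is one of those counted.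

Where a further pair of the class comes in, the gap at ωB97M-V/def2-TZVP is estimated as the gap at M06-2X/def2-TZVP, plus or minus 0.4 kcal/mol in eight cases of ten; a single barrier is another matter: its median move, 1.4 kcal/mol, is at least twice the gap's, 0.2 kcal/mol; these numbers are on the change of level alone, not on how true either level is.

Worked on this pair: a move of 0.2 kcal/mol, within the 0.4 kcal/mol that eight of ten keep; the order of the two holds, with the dimethoxyboryl member the lower at M06-2X/def2-TZVP as at ωB97M-V/def2-TZVP.

How often such an estimate holds was counted on some computed cases of the class; for further cases it may hold less often.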